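Let us begin with what the forecaster has in front of it: the structures, the two bonds that change, the level and the medium, and no number from the calculation. Here is the step on our board: `OC[C@H](CCNc1c(=O)c(c1O)=O)[N:6](Cc1c2c([nH]c1)c(ncn2)O)CCC[CH2:5][Br:8]>>c1(c(c(O)c1=O)NCC[C@H]([N+:6]1(CCC[CH2:5]1)Cc1c2ncnc(c2[nH]c1)O)CO)=O.[Br-:8]`. As drawn, the step is a displacement of bromide by an amine of the same chain, which closes a ring. In the reactant, N6 carries a chain of four carbons, and the terminal carbon C5 bears Br8. N6-C5 forms and C5-Br8 breaks. The product holds a five-membered ring that contains a positively charged nitrogen, and bromide is a separate anion.

The forecaster reasoned that a neutral molecule parting into opposite charges would pay dearly in the gas phase, since nothing would screen those charges. It thought that closing a ring of five members would ease that cost. The forecaster judged the primary carbon C5 open to attack by the amine nitrogen. To the forecaster the most important feature was the set of hydroxyl and nitrogen-hydrogen groups, which might reach the departing bromide and stabilise it. That help should bring the barrier under an unassisted gas-phase case. The transition state should be late, with the carbon-bromine bond strongly stretched. The forecaster reasoned that the same help and the tether would allow fairly advanced bonding between N6 and C5 without full ion separation.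

Now we turn to the calculation. Both geometries and energies stem from the neural network potential OrbMol v2. Barriers start from the minimum on the reactant side, in gas-phase electronic energy. How high is this step? We find a 24.4 kcal/mol barrier. The blind guess of 23.0 kcal/mol for the barrier lies 1.4 kcal/mol under the calculated value. Next to it on the board we write a 7.0 kcal/mol reaction energy from one end of the path to the other, where the products stay together as an ion pair. The barrier is that of a single starting conformer.

Now let us look at the two changing bonds at the saddle point. GFN2-xTB supplied the Wiberg bond orders. We note an N6-C5 bond order of 0.33 at the saddle point and a C5-Br8 bond order of 0.53. By these bond orders, the saddle point lies earlier than the late one that was forecast. Then come the distances, and we take the carbon-bromine bond now. The reactant has C5-Br8 measuring 1.96 Å at the reactant end, and the saddle point shows a C5-Br8 separation of 2.51 Å at the saddle. The guess of 2.60 Å for C5-Br8 is 0.09 Å longer than the calculated value. For the new bond we read the product and then the saddle point. The product has N6-C5 measuring 1.54 Å at the path's end, and the saddle point shows N6-C5 at 2.05 Å in the transition structure. The guess of 2.10 Å for N6-C5 is 0.05 Å longer than the calculated value. The potential was built to copy ωB97M-V in def2-TZVPD. The uphill reaction energy belongs to the gas phase. A polar solvent stabilises the ammonium and bromide ions, and there such a ring closure runs downhill.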